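Question: for the ring closure `C[c:7]1o[c:4](N)[cH:9][c:1]1N>>C[C:7]12O[C:4]1(N)[CH:9]=[C:1]2N`, how high is the barrier at each of three levels of theory when all of them use one set of optimised structures?

Answer. The bond that has to be made is C4-C7; as drawn, none has to be broken. In the reactant `C[c:7]1o[c:4](N)[cH:9][c:1]1N` the atoms C7 and C4 are the two ring carbons next to the oxygen of a five-membered ring. C7 carries the methyl group, C4 carries an amino group, and C1 carries the other amino group. C9, the ring carbon that bears a hydrogen, stands between C4 and C1. Once C4-C7 forms, the product `C[C:7]12O[C:4]1(N)[CH:9]=[C:1]2N` holds a three-membered ring of C7, the oxygen and C4. This ring shares the new bond with a four-membered ring of C7, C4, C9 and C1. The remaining bonds of that carbon ring are redrawn as well. C4-C9 drops to a single bond. C7-C1 drops to a single bond. C1-C9 rises to a double bond.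

The saddle point and the minima on both sides of it were optimised at B3LYP-D3(BJ)/def2-SVP; each other level enters as a single point on those structures. Three things are open. How high is the barrier at the level of the geometries? What do the two other levels give for it? How far does each of them stand from the first?

On the convention, what follows is electronic energy at B3LYP-D3(BJ)/def2-SVP in the gas phase wherever nothing else is named, with each barrier counted from the minimum at the reactant end of the path. For the climb from the reactant minimum to the saddle point, the barrier in electronic energy above the minimum at the reactant end of the path in the gas phase, always with the saddle point and the minima on both sides as optimised at B3LYP-D3(BJ)/def2-SVP, comes to 77.0 kcal/mol at B3LYP-D3(BJ)/def2-SVP, 76.0 kcal/mol at M06-2X/def2-TZVP and 75.6 kcal/mol at ωB97M-V/def2-TZVP.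

The reaction energies are taken in the same order of levels. The geometry's own level yields a reaction energy in electronic energy between the minima at the two ends of the path at B3LYP-D3(BJ)/def2-SVP in the gas phase that comes to 61.3 kcal/mol. The next level returns a reaction energy in electronic energy between the minima at the two ends of the path at M06-2X/def2-TZVP//B3LYP-D3(BJ)/def2-SVP in the gas phase that comes to 57.4 kcal/mol. The third level has a reaction energy in electronic energy between the minima at the two ends of the path at ωB97M-V/def2-TZVP//B3LYP-D3(BJ)/def2-SVP in the gas phase that comes to 56.0 kcal/mol.

There remain the shifts of the barrier against the geometry's own level. For the one, going from B3LYP-D3(BJ)/def2-SVP to M06-2X/def2-TZVP//B3LYP-D3(BJ)/def2-SVP, in electronic energy in the gas phase, moves the barrier, counted from the minimum at the reactant end of the path, by 1.0 kcal/mol, which counts as about the same. For the other, going from B3LYP-D3(BJ)/def2-SVP to ωB97M-V/def2-TZVP//B3LYP-D3(BJ)/def2-SVP, in electronic energy in the gas phase, lowers the barrier, counted from the minimum at the reactant end of the path, by 1.4 kcal/mol.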